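`[H]/N=C(\C)[NH:3][O:9][CH2:2]C`

An ethyl group sits on O9 through its methylene carbon C2, and O9 is bonded to N3, which carries one hydrogen and the central carbon of an amidine unit. The step as drawn is `[H]/N=C(\C)[NH:3][O:9][CH2:2]C>>[H]/N=C(\C)[N@H+:3]([O-:9])[CH2:2]C`. The steps classed with this one are steps that start from one molecule, taken from two public data sets and computed anew; they share one pattern of bonds with it: a carbon-nitrogen bond forms and a carbon-oxygen bond breaks. The sorting looks at the changing bonds and at which of them share an atom, at nothing beyond in the molecule; the members hold up to 10 non-hydrogen atoms.

The reactant is an open chain with no formal charge. C2 bears two hydrogens, a methyl group and O9, its one bond to an atom other than carbon or hydrogen. O9 is a two-connected oxygen, with C2 on one side and N3 on the other. The carbon attached to N3 carries a methyl group and a double bond to an imine nitrogen, and that imine nitrogen bears one hydrogen. Two bonds change, and both of them are at C2. C2-O9 breaks, which takes the ethyl group off the oxygen. C2-N3 forms, which puts that ethyl group on the neighbouring nitrogen, all within one molecule and with no partner involved. The new bond in the product is the one from N3 to C2. N3 now has four groups, namely the ethyl group, its hydrogen, the amidine carbon and O9. It carries a formal positive charge and is drawn as a stereocentre of one defined configuration. O9 is now bonded to N3 alone and carries a formal negative charge.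

One level throughout, B3LYP-D3(BJ)/def2-SVP, geometries and harmonic frequencies included; 298.15 K, an ideal gas at 1 atm; in this class one molecule passes through the saddle point; each barrier is taken from the minimum at the reactant end of the path. To reach a free energy of activation the electronic barrier is corrected for zero-point energy, for thermal enthalpy and, through minus the temperature times its change, for entropy. The electronic barrier of this step, 75.2 kcal/mol, becomes 73.1 kcal/mol in free energy: the correction amounts to -2.1 kcal/mol. Among 111 steps of this class the correction runs from -2.4 kcal/mol to -0.5 kcal/mol in four cases of five, with -1.6 kcal/mol as its median; the step told here lies inside that range. To estimate a further step of this class, take 1.6 kcal/mol off its electronic barrier and expect to be within 1.1 kcal/mol, as for at least four in five counted steps. Checked on this step itself: 73.6 kcal/mol from the rule, 73.1 kcal/mol from the calculation, a distance of 0.5 kcal/mol, inside the margin.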